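`CN(C)C(=O)[C@H:5]([CH3:3])[O:7][C:9](C(F)(F)F)=[O:1]`

Six reacting atoms form the ring in which the bonds change at the transition state: H3, C3, C5, O7, C9 and O1. The reaction as drawn, with these labels, is `CN(C)C(=O)[C@H:5]([CH3:3])[O:7][C:9](C(F)(F)F)=[O:1]>>CN(C)C(=O)[CH:5]=[CH2:3].FC(F)(F)[C:9](=[O:7])[OH:1]`. The step drawn here, read from left to right, is an ester pyrolysis (syn elimination of an acid from a carboxylic or carbonic ester).

In the reactant `[CH3:3][C@H:5]([O:7][C:9](=[O:1])C(F)(F)F)C(=O)N(C)C`, the methyl carbon C3 is joined to C5, and C5 also holds the dimethylamide group and the ester oxygen O7. O7 is joined to C9, which bears the trifluoromethyl group and the carbonyl oxygen O1. Going round the ring, the hydrogen H3 passes from C3 to O1: H3-O1 forms and H3-C3 breaks. C5-O7 breaks in the same step. C3-C5 rises to a double bond, which leaves `[CH2:3]=[CH:5]C(=O)N(C)C`. O7-C9 rises to a double bond and C9-O1 drops to a single bond, which leaves `O=C(O)C(F)(F)F`. The saddle point between these two ends is s-cis, with the oxygen of the non-reacting carbonyl group on C5 on the same side of its bond to C5 as the forming double bond C3-C5.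

Several things stay open. How high does the saddle point stand, and from where is that height counted? How far does the figure move when the same geometries are taken to other levels? What does a change of medium do to it? And where does the step end in energy?

Unless something else is named, an energy here is an electronic energy at ωB97M-V/def2-TZVP on geometries from B3LYP-D3(BJ)/def2-SVP in the gas phase, and a barrier is counted from the reactant at its lowest located minimum. The height of the saddle point then comes out as a barrier of 47.3 kcal/mol in electronic energy above the reactant at its lowest located minimum at ωB97M-V/def2-TZVP//B3LYP-D3(BJ)/def2-SVP in the gas phase. The minimum at the reactant end of the path is a starting point of its own, and from it the calculation reports a barrier of 47.3 kcal/mol in electronic energy above the minimum at the reactant end of the path at ωB97M-V/def2-TZVP//B3LYP-D3(BJ)/def2-SVP in the gas phase.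

The next question is what other levels make of the same structures. On the geometries optimised at B3LYP-D3(BJ)/def2-SVP, the saddle point's and those of the minima on both sides, the barrier in electronic energy above the reactant at its lowest located minimum in the gas phase comes to 42.6 kcal/mol at B3LYP-D3(BJ)/def2-SVP, 44.4 kcal/mol at B3LYP-D3(BJ)/6-31G(d), 49.7 kcal/mol at M06-2X/6-311+G(d,p), 44.1 kcal/mol at PBE0-D3(BJ)/def2-TZVP and 47.3 kcal/mol at ωB97M-V/def2-TZVP. Each of these figures can be read against the level of the geometries themselves. Going from B3LYP-D3(BJ)/def2-SVP to B3LYP-D3(BJ)/6-31G(d)//B3LYP-D3(BJ)/def2-SVP, in electronic energy in the gas phase, raises the barrier, counted from the reactant at its lowest located minimum, by 1.8 kcal/mol. On the same reference, going from B3LYP-D3(BJ)/def2-SVP to PBE0-D3(BJ)/def2-TZVP//B3LYP-D3(BJ)/def2-SVP, in electronic energy in the gas phase, raises the barrier, counted from the reactant at its lowest located minimum, by 1.5 kcal/mol, and going from B3LYP-D3(BJ)/def2-SVP to M06-2X/6-311+G(d,p)//B3LYP-D3(BJ)/def2-SVP, in electronic energy in the gas phase, raises the barrier, counted from the reactant at its lowest located minimum, by 7.1 kcal/mol.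

The final comparison changes the medium, with two solvents, each in two continuum models. Going from the gas phase to a conductor-like polarizable continuum model of acetonitrile at B3LYP-D3(BJ)/def2-SVP, in electronic energy, moves the barrier, counted from the reactant at its lowest located minimum, by 0.6 kcal/mol, which counts as about the same, and going from the gas phase to the SMD (solvation model based on density) continuum model of acetonitrile at B3LYP-D3(BJ)/def2-SVP, in electronic energy, moves the barrier, counted from the reactant at its lowest located minimum, by 0.7 kcal/mol, which counts as about the same. For the other solvent, going from the gas phase to a conductor-like polarizable continuum model of toluene at B3LYP-D3(BJ)/def2-SVP, in electronic energy, moves the barrier, counted from the reactant at its lowest located minimum, by 0.3 kcal/mol, which counts as about the same, and going from the gas phase to the SMD (solvation model based on density) continuum model of toluene at B3LYP-D3(BJ)/def2-SVP, in electronic energy, moves the barrier, counted from the reactant at its lowest located minimum, by 0.3 kcal/mol, which counts as about the same.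

Where does the step lead? The step has a reaction energy of 2.8 kcal/mol in electronic energy between the minima at the two ends of the path at ωB97M-V/def2-TZVP//B3LYP-D3(BJ)/def2-SVP in the gas phase. The path shows a reaction energy of 2.1 kcal/mol in electronic energy between the minima at the two ends of the path at B3LYP-D3(BJ)/def2-SVP in the gas phase.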